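How far along its path does the saddle point of this step lie, and where does that place the step among the steps of its class?

Begin at the reactant end of the path, where every bond is still as drawn in the bicyclic lactone `COC(=O)[C@@]1(CO)C[C@H]2C=C[C@@H]1OC2=O`. The whole reaction, with its labelled atoms, is `COC(=O)[C@@]1(CO)C[C@@H:3]2[C:5](=O)[O:4][C@H:1]1[CH:7]=[CH:2]2>>O=[C:5]=[O:4].COC(=O)[C@@]1(CO)C[CH:3]=[CH:2][CH:7]=[CH:1]1`. As drawn, from left to right, this step is a retro-Diels-Alder loss of carbon dioxide from the bicyclic adduct of a 2-pyrone and an alkene.

The reactant has two bridgehead carbons, C1 and C3, and three two-atom bridges run between them. One bridge is the lactone unit: O4 is bonded to C1, C5 is bonded to C3, and C5 also carries a doubly bonded oxygen. Another bridge is the alkene: C7 is bonded to C1, C2 is bonded to C3, and C7 and C2 share a double bond. The remaining bridge consists of a methylene group on C3 and a quaternary carbon on C1. That quaternary carbon bears the two substituents of the molecule, a methyl ester group and a hydroxymethyl group.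

The two bridgeheads differ in their surroundings. C1 carries one hydrogen and stands next to the carbon with the two substituents. C3 carries one hydrogen and stands next to the methylene group. C7 and C2 each carry one hydrogen.

In this step two bonds break: C3-C5 breaks, and C1-O4 breaks. The lactone bridge leaves as carbon dioxide, made up of C5, O4 and the carbonyl oxygen, and O4-C5 rises to a double bond. The other fragment keeps the alkene bridge and the carbon bridge. In it, C3-C2 rises to a double bond, C7-C1 rises to a double bond, and C2-C7 drops to a single bond.

Read round the ring of this fragment, the atoms run C3, C2, C7, C1, the quaternary carbon, the methylene carbon, and back to C3. The quaternary carbon keeps its methyl ester and hydroxymethyl groups and now stands next to the double bond C7-C1. The methylene carbon now stands next to the double bond C3-C2. The hydrocarbon ring of the product is six-membered and holds a diene unit. The reactant thus splits into two molecules, carbon dioxide and the substituted cyclohexadiene.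

Counted from the minimum at the reactant end of the path, the energies are electronic, at B3LYP-D3(BJ)/def2-SVP in the gas phase; how far a bond has come is measured by the share made of its change in Wiberg bond order from end to end of the path. The barrier comes to 31.0 kcal/mol, the reaction energy to -8.4 kcal/mol. At the saddle point C3-C5 measures 1.74 Å (bond order 0.63) and C1-O4 measures 2.27 Å (bond order 0.23). At the saddle point the two breaking bonds have come 54% of their way on the mean; its class, 246 steps computed alike, has a median of 54%, with eight of ten from 53% to 55%: this step lies at that median. Of these steps the half with a reaction energy of -9.5 kcal/mol or under has its saddle points at a median of 54%, the other half at 54%: within a point of each other: in this class the two halves do not part; this step is of the less downhill half. Three classes, computed alike and ordered by their median reaction energies, each with that median and, behind it, the median of how far the bonds have come at its saddle points: 42 steps of the kind a 1,3-dipolar cycloaddition of a nitrile imine to an imine: -52.4 kcal/mol, 21%; this step's own class, 246 steps: -9.5 kcal/mol, 54%; 218 steps of the kind a [1,5]-sigmatropic shift of a silyl group around a cyclopentadiene ring: +1.8 kcal/mol, 51%. Over the steps of this step's class the bond in C3-C5's place is the further along at the saddle point in 0 of every 100, the one in C1-O4's place in 100; in 0 the two are level or no call can be made; in this step C1-O4 is the further along. A next step of this step's class has one point to allow for around the class's median: eight of ten or more of its steps keep within that. This step's barrier is better taken from ωB97M-V/def2-TZVP, which on the same geometries gives 39.2 kcal/mol.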